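`CO[c:2]1[cH:5][cH:9]oc(=O)[cH:7]1.CO[C:4]#[C:6]C>>CO[C:2]1=[CH:5][C@H:9]2OC(=O)[C@@H:7]1[C:4](OC)=[C:6]2C`

`O=c1o[cH:9][cH:5][c:2](C(F)(F)F)[cH:7]1.CO[C:4]#[C:6]C>>CO[C:4]1=[C:6](C)[C@@H:9]2OC(=O)[C@H:7]1[C:2](C(F)(F)F)=[CH:5]2`

One class holds both reactions shown: taken from left to right as drawn, either one is a Diels-Alder reaction of a 2-pyrone with an alkyne.

The single change between the two structures is the group on C2 of the pyrone: a methoxy group in the methoxy member, a trifluoromethyl group in the trifluoromethyl member. What comes now is the same in both members. The left-hand side has two molecules, the pyrone and the alkyne. The pyrone is a six-membered ring of five carbons and one oxygen, with a carbonyl group on one carbon beside that oxygen. The alkyne has a methoxy group on C4 and a methyl group on C6. The right-hand side has one molecule, a bicyclic lactone. Two bonds form, C7-C4 and C9-C6, and no link between two atoms is gone. C4-C6 is a triple bond on the left and a double bond on the right. On the right, C2-C5 is a double bond, and C7-C2 and C5-C9 are single bonds. The new carbon ring has six members, and the ring oxygen and carbonyl carbon of the pyrone make a two-atom bridge across it. Now the changed group: it stands on C2 on both sides. C2 takes part in neither new bond, but its own bonds to C5 and C7 are among those that change. The group is thus on such an atom and next to C7, one end of a new bond. C9, one end of the other new bond, lies two bonds from C2, through C5.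

Reaction energies are ranked with their signs, the more negative being the lower, and not ranked at 1.0 kcal/mol or less apart; reactants and products keep the structures optimised at B3LYP-D3(BJ)/def2-SVP, at whichever level their energy is computed; gas phase and electronic energy are common to the four reaction energies; right-hand side less left-hand side, taken between the separate, relaxed molecules of the two sides: that is either member's reaction energy.

The methoxy member has a reaction energy of -40.2 kcal/mol at B3LYP-D3(BJ)/def2-SVP, the trifluoromethyl member one of -46.2 kcal/mol; the two differ by 6.0 kcal/mol, with the trifluoromethyl member the lower.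

At B3LYP-D3(BJ)/def2-TZVP the methoxy member shows a reaction energy of -33.2 kcal/mol, the trifluoromethyl member one of -39.0 kcal/mol: a difference of 5.8 kcal/mol, and the trifluoromethyl member lies lower.

On paper, the trifluoromethyl member's reaction forwards and the methoxy member's backwards add up to an exchange, whose energy is the trifluoromethyl member's reaction energy less the methoxy member's.

The step from B3LYP-D3(BJ)/def2-SVP to B3LYP-D3(BJ)/def2-TZVP changes the reaction energy of the methoxy member by +7.0 kcal/mol and that of the trifluoromethyl member by +7.2 kcal/mol; the difference reads -6.0 kcal/mol at B3LYP-D3(BJ)/def2-SVP and -5.8 kcal/mol at B3LYP-D3(BJ)/def2-TZVP and so changes by 0.2 kcal/mol.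

For 550 counted pairs from 320 reactions of the class, one reaction energy shifts by 7.0 kcal/mol and a pair's difference by 0.6 kcal/mol (median sizes); in eight pairs out of ten the difference changes by 1.0 kcal/mol at most; a lower member is named at B3LYP-D3(BJ)/def2-SVP in 430 pairs; at B3LYP-D3(BJ)/def2-TZVP that member stays lower in 391, gives way in none, and the call is too close in 39; the pairs counted for the class include this pair.

For one more pair from the class, take the difference as it stands at B3LYP-D3(BJ)/def2-SVP and use that value at B3LYP-D3(BJ)/def2-TZVP: eight pairs out of ten stay within 1.0 kcal/mol; the ranking is kept in 391 of 430 ranked pairs; single reaction energies are shifted at least twice as much, 7.0 kcal/mol against 0.6 kcal/mol in the median; the 1.0 kcal/mol reflects how the differences scatter, not how accurate either level is.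

Held against that rule, this pair's difference changes by 0.2 kcal/mol, within the rule's 1.0 kcal/mol; the ranking is the same both times: the trifluoromethyl member lies lower at B3LYP-D3(BJ)/def2-SVP and at B3LYP-D3(BJ)/def2-TZVP.

How often such an estimate holds was counted on some computed cases of the class; for further cases it may hold less often.

The reaction energies are better taken from ωB97M-V/def2-TZVP, which on the same geometries gives -42.5 kcal/mol for the methoxy member and -48.3 kcal/mol for the trifluoromethyl member.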